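`[N-:7]=[N+:9]=[O:5].C/[CH:8]=[CH:4]/CC#N>>C[C@@H:8]1[O:5][N:9]=[N:7][C@H:4]1CC#N`

`[N-:7]=[N+:9]=[O:5].C/[CH:8]=[CH:4]/OC(F)(F)F>>C[C@@H:8]1[O:5][N:9]=[N:7][C@H:4]1OC(F)(F)F`

Taken from left to right as drawn, each of the two reactions is a 1,3-dipolar cycloaddition of nitrous oxide to an alkene.

The one change between the two drawings is the group on C4: a cyanomethyl group in the cyanomethyl member, a trifluoromethoxy group in the trifluoromethoxy member. On the left-hand side of each reaction stand two separate molecules. One is nitrous oxide, a chain of three atoms with N9 between N7 and O5, a formal positive charge on N9 and a formal negative charge on N7. The other is an open-chain alkene whose double bond joins C4 to C8, and C8 bears a methyl group. The right-hand side of each reaction is one molecule with a ring of five atoms: C8, O5, N9, N7 and C4. The formal charges of the left-hand side are gone there. In both members, two bonds form: O5-C8 and N7-C4. C8-C4 drops to a single bond, and O5-N9 drops to a single bond. On both sides the varied group stands directly on C4, an atom whose bonds change. In the cyanomethyl member, a methylene carbon is bonded to C4 and the cyano group lies one atom further off. In the trifluoromethoxy member, an oxygen atom is bonded to C4 and the trifluoromethyl group lies one atom further off.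

Structures are not part of the comparison: reactants and products are those of B3LYP-D3(BJ)/def2-SVP, and so are the harmonic frequencies; what is compared throughout is the reaction energy at B3LYP-D3(BJ)/def2-SVP in the gas phase; one definition serves both members: right-hand side less left-hand side, taken between the separate, relaxed molecules of the two sides; a difference of 1.0 kcal/mol or less is too close to call; above that, the lower reaction energy is the more negative or less positive one; in the zero-point-corrected energy each molecule's electronic energy is raised by the zero-point energy of its harmonic vibrations. In electronic energy the reaction energy of the cyanomethyl member is -8.0 kcal/mol and that of the trifluoromethoxy member -6.6 kcal/mol; the cyanomethyl member's reaction energy is the lower of the two, by 1.4 kcal/mol. In the zero-point-corrected energy, -4.7 kcal/mol is computed as the reaction energy of the cyanomethyl member, -3.4 kcal/mol as that of the trifluoromethoxy member, so that the cyanomethyl member lies 1.3 kcal/mol lower. On paper, the trifluoromethoxy member's reaction forwards and the cyanomethyl member's backwards add up to an exchange, whose energy is the trifluoromethoxy member's reaction energy less the cyanomethyl member's. From electronic energy to the zero-point-corrected energy, +3.3 kcal/mol is the shift of the cyanomethyl member's reaction energy and +3.2 kcal/mol that of the trifluoromethoxy member's; with its sign, the difference is +1.4 kcal/mol before and +1.3 kcal/mol after the change, 0.1 kcal/mol apart. Within the class (242 counted pairs from 211 reactions), a reaction energy shifts by 3.2 kcal/mol in the median, a difference by 0.2 kcal/mol (sizes only); eight in ten differences change by 0.3 kcal/mol at most; a lower member is named in electronic energy in 177 pairs; in the zero-point-corrected energy that member stays lower in 172, gives way in none, and the call is too close in 5; this pair was itself counted for the class. For one more pair from the class, estimate the difference in the zero-point-corrected energy by the one in electronic energy; eight times out of ten the two lie within 0.3 kcal/mol; of the 177 ranked pairs the ranking survives in 172; a difference changes by 0.2 kcal/mol in the median, a reaction energy on its own shifts by 3.2 kcal/mol: at least twice as much; the 0.3 kcal/mol reflects how the differences scatter, not how accurate the harmonic treatment is. Carried over unchanged, this pair's difference would be off by 0.1 kcal/mol, within the 0.3 kcal/mol allowed; in electronic energy as in the zero-point-corrected energy, the lower reaction energy belongs to the cyanomethyl member.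

How often such an estimate holds was counted on some computed cases of the class; for further cases it may hold less often.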